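`[CH3:7][OH:9].COC[C:2](CC(C)C)=[O:4]>>[CH2:7]=[O:9].COC[C@H:2](CC(C)C)[OH:4]`

`[CH3:7][OH:9].COC[C:2](c1ccc(C(F)(F)F)cc1)=[O:4]>>[CH2:7]=[O:9].COC[C@@H:2](c1ccc(C(F)(F)F)cc1)[OH:4]`

The pair shown is made of two reactions of a single class: from left to right as drawn, an uncatalysed transfer of two hydrogens from an alcohol to a carbonyl group each time.

The single change between the two structures is the group on C2: an isobutyl group in the isobutyl member, a 4-(trifluoromethyl)phenyl group in the 4-(trifluoromethyl)phenyl member. On the left-hand side of each reaction stand methanol and a ketone with C2 as its carbonyl carbon and O4 as its carbonyl oxygen; C2 also carries a methoxymethyl group. On the right-hand side stand formaldehyde, with C7 and O9 as its carbon and oxygen, and a secondary alcohol in place of the ketone. The right-hand side has two bonds that the left-hand side lacks: H7-C2 forms at the carbon of the old carbonyl group, and H9-O4 forms at its oxygen. Two bonds are gone: H7-C7 breaks at the methanol carbon, and O9-H9 breaks at the methanol oxygen. C2-O4 drops to a single bond, and C7-O9 rises to a double bond. The changed group sits directly on C2, an atom whose bonds change, on both sides of the reaction. In the isobutyl member a methylene carbon joins the group to C2. In the 4-(trifluoromethyl)phenyl member a ring carbon does, and the trifluoromethyl group stands at the ring position opposite that carbon.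

Gas phase and electronic energy are common to the four reaction energies; reactants and products keep the structures optimised at B3LYP-D3(BJ)/def2-SVP, at whichever level their energy is computed; a reaction energy is, for both members, the difference between the separate, relaxed molecules of the two sides, left-hand side subtracted from right-hand side; lower means further towards the negative; at 1.0 kcal/mol or less apart, two reaction energies are too close to call.

The isobutyl member has a reaction energy of 5.8 kcal/mol at B3LYP-D3(BJ)/def2-SVP, the 4-(trifluoromethyl)phenyl member one of 7.2 kcal/mol; the difference comes to 1.4 kcal/mol, and the lower value belongs to the isobutyl member.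

The reaction energies at ωB97M-V/def2-TZVP are 6.5 kcal/mol (the isobutyl member) and 5.9 kcal/mol (the 4-(trifluoromethyl)phenyl member); with a difference of 0.6 kcal/mol no lower member is named.

The difference, the 4-(trifluoromethyl)phenyl member's reaction energy less the isobutyl member's, is itself a reaction energy: that of a formal exchange, the 4-(trifluoromethyl)phenyl member's reaction run forwards and the isobutyl member's run backwards.

The isobutyl member's reaction energy shifts by +0.7 kcal/mol between B3LYP-D3(BJ)/def2-SVP and ωB97M-V/def2-TZVP; the 4-(trifluoromethyl)phenyl member's shifts by -1.3 kcal/mol: the difference goes from +1.4 kcal/mol to -0.6 kcal/mol, a change of 2.0 kcal/mol.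

For 249 pairs from 225 reactions of the class, this change of level shifts a reaction energy by 0.6 kcal/mol and the difference within a pair by 0.5 kcal/mol, median sizes; in eight pairs out of ten the difference changes by at most 1.2 kcal/mol; ranking is possible at B3LYP-D3(BJ)/def2-SVP for 157 pairs: at ωB97M-V/def2-TZVP the ranking comes out the same in 139, opposite in none, too close to call in 18; that count includes this pair.

For one more pair from the class, carry the difference at B3LYP-D3(BJ)/def2-SVP over unchanged; eight times out of ten the difference at ωB97M-V/def2-TZVP lies within 1.2 kcal/mol of that; the ranking is kept in 139 of 157 ranked pairs; the 0.5 kcal/mol of a difference compares with 0.6 kcal/mol for a reaction energy on its own: larger, though not double; what is measured is the change of level, not the error of either level.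

In this pair the difference changes by 2.0 kcal/mol, outside the rule's 1.2 kcal/mol; and a ranking is possible at B3LYP-D3(BJ)/def2-SVP (the isobutyl member lower) but not at ωB97M-V/def2-TZVP.

How often such an estimate holds was counted on some computed cases of the class; for further cases it may hold less often.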